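`N#C[C:7]([CH:8]=[CH2:6])=[CH2:2].O=[N+]([O-])[CH:4]=[CH2:9]>>N#C[C:7]1=[CH:8][CH2:6][CH2:9][C@H:4]([N+](=O)[O-])[CH2:2]1`

`C[C:7]([CH:8]=[CH2:6])=[CH2:2].O=[N+]([O-])[CH:4]=[CH2:9]>>C[C:7]1=[CH:8][CH2:6][CH2:9][C@@H:4]([N+](=O)[O-])[CH2:2]1`

Read from left to right, both reactions drawn here are of one class: each is a Diels-Alder reaction.

Both reactions share one dienophile, nitroethene, `[CH2:9]=[CH:4][N+](=O)[O-]`, whose double bond C9-C4 carries the nitro group on C4 and ends in an unsubstituted methylene carbon, C9. Both also share one diene skeleton, a chain of four carbons running C2, C7, C8, C6, with double bonds at C7-C2 and C6-C8 and a single bond at C8-C7 between them. Two bonds form in each reaction, C6-C9 and C2-C4, and no bond breaks outright. C7-C2, C6-C8 and C9-C4 each drop to a single bond, and C8-C7 rises to a double bond. The one change between the reactions lies on C7: the cyano member, `[CH2:6]=[CH:8][C:7](=[CH2:2])C#N`, carries a cyano group there, and the methyl member, `[CH2:6]=[CH:8][C:7](=[CH2:2])C`, carries a methyl group. C7 is an inner carbon of the diene and takes part in neither new bond. It is bonded to C2, so the varied group sits next to an atom that forms a new bond. Each product is a cyclohexene, a ring of six atoms, C7, C8, C6, C9, C4 and C2, with its substituents on C4 and C7: `N#CC1=CCC[C@H]([N+](=O)[O-])C1` from the cyano member and `CC1=CCC[C@@H]([N+](=O)[O-])C1` from the methyl member.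

The level B3LYP-D3(BJ)/def2-SVP and the gas phase hold for every barrier here; a barrier means, for both members, the height above the separated molecules; the geometries come from B3LYP-D3(BJ)/def2-SVP for both kinds of energy, the harmonic frequencies from the same level; two barriers that lie 1.0 kcal/mol or less apart count as too close to call; a free energy here means 298.15 K and an ideal gas at 1 atm for every molecule; at the saddle point the two molecules move as one: of two molecules' translation and rotation only one molecule's is left, and the free energy counts that loss where the electronic energy does not.

In electronic energy, the cyano member has a barrier of 9.4 kcal/mol and the methyl member one of 7.2 kcal/mol: the methyl member has the lower one, by 2.2 kcal/mol.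

The cyano member comes to a barrier of 24.6 kcal/mol in free energy, the methyl member to one of 22.0 kcal/mol: the two lie 2.6 kcal/mol apart, and the methyl member has the lower barrier.

The change from electronic energy to free energy moves the cyano member's barrier by +15.2 kcal/mol and the methyl member's by +14.8 kcal/mol; with its sign, as the methyl member's barrier less the cyano member's, the gap reads -2.2 kcal/mol and then -2.6 kcal/mol: a move of 0.4 kcal/mol.

Among 3,505 counted pairs that 3,749 reactions of the class form, barriers move by 15.0 kcal/mol in the median, gaps by 0.3 kcal/mol, each taken without its sign; in eight of ten pairs the gap moves by 0.7 kcal/mol at most; 2,051 of the pairs have a gap that is called in electronic energy: in free energy the order is kept in 1,832 of these, turned round in 1 and too close to call in 218; this pair is one of those counted.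

With a further pair of the class in view, the gap in free energy is estimated as the gap in electronic energy, plus or minus 0.7 kcal/mol in eight cases of ten; a single barrier is another matter: its median move, 15.0 kcal/mol, is at least twice the gap's, 0.3 kcal/mol; how true the harmonic treatment is lies outside these numbers.

Here the gap moves by 0.4 kcal/mol and so lies within the 0.7 kcal/mol that eight of ten keep; the methyl member has the lower barrier in electronic energy and in free energy alike: the order holds.

How often such an estimate holds was counted on some computed cases of the class; for further cases it may hold less often.

B3LYP-D3(BJ)/def2-SVP puts the electronic barriers too low: on the same geometries ωB97M-V/def2-TZVP gives 16.7 kcal/mol for the cyano member and 15.1 kcal/mol for the methyl member.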